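`CC[C:4](C)=[N+:1]=[N-:2].C1CC1[C:5]#[CH:3]`

I read the groups on the reacting atoms, nothing else yet. In the diazo compound, C4 carries a methyl group and an ethyl group. C4 is doubly bonded to N1, which carries the formal positive charge. N1 is doubly bonded to N2, the terminal nitrogen, which carries the formal negative charge. In the alkyne, C5 carries a cyclopropyl ring. C3 carries a single hydrogen, and C3 and C5 share the triple bond.

I write the whole thing down: `CC[C:4](C)=[N+:1]=[N-:2].C1CC1[C:5]#[CH:3]>>CC[C@@:4]1(C)[N:1]=[N:2][C:5](C2CC2)=[CH:3]1`.

Now I count what changes. Two bonds form, C4-C3 and N2-C5. C4-N1 drops to a single bond. C3-C5 drops to a double bond. The new ring as drawn has five atoms: C4, N1, N2, C5 and C3. The cyclopropyl ring stays on C5, and the hydrogen stays on C3. C4 ends up with four different neighbours: the methyl group, the ethyl group, N1 and C3.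

The step drawn here, read from left to right, is a 1,3-dipolar cycloaddition of a diazo compound to an alkyne.

Now my questions. How high is the barrier? Where on the path does the transition state lie? Do C4-C3 and N2-C5 change together or one after the other? And how much energy separates the two ends of the path?

I need a convention for the energies, and I fix it now: what follows is electronic energy at B3LYP-D3(BJ)/def2-SVP in the gas phase wherever nothing else is named, with each barrier counted from the complex of the two partners. I fix one for the bonds too: by bond order is meant the Wiberg bond order in the IAO basis.

I start with the transition state, the top of the climb. The transition state comes at 29% of the stretch of the path in which the bonds change. There I look at the two gaps that must close, C4 to C3 and N2 to C5. At 29% of the stretch of the path in which the bonds change the electronic energy at B3LYP-D3(BJ)/def2-SVP in the gas phase is 15.6 kcal/mol above the complex of the two partners, with C4-C3 at 2.24 Å (bond order 0.28), N2-C5 at 2.40 Å (0.21).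

Now the height of the climb. The climb comes out as a barrier in electronic energy above the complex of the two partners at B3LYP-D3(BJ)/def2-SVP in the gas phase that comes to 15.6 kcal/mol. Beside it stands a barrier in electronic energy above the complex of the two partners at ωB97M-V/def2-TZVP//B3LYP-D3(BJ)/def2-SVP in the gas phase that comes to 17.0 kcal/mol.

I place this point on the scale of the bond changes. Judged by how far the bond changes have come, the transition state is early.

Next, the question of sequence. Is this one event or two? Along the path the bonds change in one stage. I take each new bond in turn and ask where its change reaches the middle. C4-C3 reaches half of its change at 43% of the stretch of the path in which the bonds change, and N2-C5 reaches half of its change at 55% of that stretch.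

I move on to the closing part of the stretch and look at the same two gaps again. At 96% of the stretch of the path in which the bonds change the electronic energy at B3LYP-D3(BJ)/def2-SVP in the gas phase is 36.7 kcal/mol below the complex of the two partners, with C4-C3 at 1.55 Å (bond order 0.98), N2-C5 at 1.61 Å (0.94).

At 96% of that stretch the path is not yet at its end: the energy there lies 13.0 kcal/mol above the minimum at the product end of the path. The step has a -49.7 kcal/mol reaction energy in electronic energy between the minima at the two ends of the path at B3LYP-D3(BJ)/def2-SVP in the gas phase.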